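The bonds to make and break stand in the drawing, `[H]/[N:7]=[CH:3]/C(=C)C.[CH3:6][NH:4][NH2:9]>>[NH:4]=[CH2:6].C=C(C)[CH:3]([NH2:7])[NH2:9]`: N9-C3 and H6-N7 form, while C6-H6 and N4-N9 break. C3-N7 drops to a single bond and C6-N4 rises to a double bond. Put in plain words, the end nitrogen N9 of the methylhydrazine moves onto the imine carbon C3, the hydrogen H6 leaves the methyl carbon C6 for the imine nitrogen N7, and the bond between the two hydrazine nitrogens breaks. C3 keeps its isopropenyl group and ends up carrying two nitrogens, N7 and N9, while C6 and N4 leave as a small imine. At the saddle point of this step the reacting atoms C3, N7, H6, C6, N4 and N9 form a ring of six atoms.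

The saddle point and the minima on both sides were optimised at B3LYP-D3(BJ)/def2-SVP. Two other levels are then laid on those geometries as single points, B3LYP/def2-SVP and ωB97M-V/def2-TZVP. Two practical questions are open. How high is this saddle point above the starting materials? And how far does that number differ from level to level?

Unless something else is named, an energy here is an electronic energy at B3LYP-D3(BJ)/def2-SVP in the gas phase, and a barrier is counted from the separated molecules. Start with the dispersion term. The calculation finds that, at B3LYP-D3(BJ)/def2-SVP, in electronic energy, the D3(BJ) dispersion term lowers the barrier, counted from the separated molecules, by 7.3 kcal/mol. The next level differs in both its functional and its basis set. In the calculation, set against B3LYP-D3(BJ)/def2-SVP, ωB97M-V/def2-TZVP//B3LYP-D3(BJ)/def2-SVP raises the barrier, counted from the separated molecules, by 4.2 kcal/mol, both in electronic energy in the gas phase.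

Now the barriers themselves. The saddle point comes out with a barrier of 57.2 kcal/mol in electronic energy above the separated molecules at B3LYP-D3(BJ)/def2-SVP in the gas phase. The next figure for it is a barrier of 64.5 kcal/mol in electronic energy above the separated molecules at B3LYP/def2-SVP//B3LYP-D3(BJ)/def2-SVP in the gas phase. The last is a barrier of 61.4 kcal/mol in electronic energy above the separated molecules at ωB97M-V/def2-TZVP//B3LYP-D3(BJ)/def2-SVP in the gas phase.

What about the two sides of the reaction, the two molecules going in and the two coming out? The reaction itself comes out with a reaction energy of -14.8 kcal/mol in electronic energy between the separate, relaxed molecules of the two sides at B3LYP-D3(BJ)/def2-SVP in the gas phase. For the same two sides the calculation also has a reaction energy of -13.2 kcal/mol in electronic energy between the separate, relaxed molecules of the two sides at B3LYP/def2-SVP//B3LYP-D3(BJ)/def2-SVP in the gas phase. Finally there is a reaction energy of -17.0 kcal/mol in electronic energy between the separate, relaxed molecules of the two sides at ωB97M-V/def2-TZVP//B3LYP-D3(BJ)/def2-SVP in the gas phase.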